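`CC(=O)N[CH2:7][CH2:1][Se@@:4](C)=[O:8]>>CC(=O)N[CH:7]=[CH2:1].C[Se:4][OH:8]`

`C[Se@@:4](=[O:8])[CH2:1][CH2:7]c1ccc(Br)cc1>>C[Se:4][OH:8].Brc1ccc([CH:7]=[CH2:1])cc1`

Each of the two reactions drawn here, read from left to right, is a selenoxide syn elimination.

Both members share one reacting core. In each reactant, Se4 carries a methyl group, a double bond to O8 and a single bond to the methylene carbon C1. C1 is joined to C7, which holds H7 and one further hydrogen. The bond changes are common to both members: H7-O8 forms, H7-C7 and C1-Se4 break, C7-C1 rises to a double bond, and Se4-O8 drops to a single bond. The acetamido member has an acetamido group on C7, bound through its nitrogen, which also carries one hydrogen and the acetyl carbonyl carbon. The 4-bromophenyl member has a benzene ring on C7, bound through a ring carbon, with bromine on the ring carbon opposite. This group is the one change between the members. It sits directly on C7, an atom whose bond to H7 breaks, and next to C1. Each reaction gives two products. One is an alkene of C1, now a terminal methylene, and C7, which keeps its group and one hydrogen. The other, identical for both members, has Se4 bound to the methyl group and to O8, and O8 bound to the former H7.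

No structure is optimised anew for the other kind of energy: geometries and harmonic frequencies are those of B3LYP-D3(BJ)/def2-SVP; the level B3LYP-D3(BJ)/def2-SVP and the gas phase apply to every barrier here; at 1.0 kcal/mol or less a gap counts as too close to call; the zero of both barriers is the reactant at its lowest located minimum; for the free energies every molecule counts as an ideal gas at 1 atm and 298.15 K. The barriers in electronic energy are 22.0 kcal/mol for the acetamido member and 18.4 kcal/mol for the 4-bromophenyl member, a gap of 3.6 kcal/mol with the 4-bromophenyl member as the lower. In free energy the calculation gives 18.0 kcal/mol for the acetamido member and 14.4 kcal/mol for the 4-bromophenyl member: the two lie 3.6 kcal/mol apart, and the 4-bromophenyl member has the lower barrier. The acetamido member's barrier moves by -4.0 kcal/mol from electronic energy to free energy, the 4-bromophenyl member's by -4.0 kcal/mol: taken as the 4-bromophenyl member's barrier less the acetamido member's, the gap is -3.6 kcal/mol before the change and after, the same to the tenth. Across 76 counted pairs of 74 reactions in this class, the sizes of the moves have these medians: 3.9 kcal/mol for a barrier, 0.4 kcal/mol for a gap; for eight of ten gaps the move is 0.9 kcal/mol or less; 50 of the pairs have a gap that is called in electronic energy: in free energy the order is kept in 40 of these, turned round in 1 and too close to call in 9; this pair is one of those counted. As for a further pair of this class, what the gap is in electronic energy serves as the estimate in free energy, and eight of ten stay within 0.9 kcal/mol of that; against a gap's 0.4 kcal/mol, a barrier's own median move is 3.9 kcal/mol: twice as much or more; what is counted is what the change of the kind of energy does to a pair's gap, not the error of the harmonic treatment. For this pair the gap's move is 0.0 kcal/mol: within the 0.9 kcal/mol that covers eight cases of ten; the pair's order holds: the 4-bromophenyl member has the lower barrier in electronic energy and in free energy.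

How often such an estimate holds was counted on some computed cases of the class; for further cases it may hold less often.

On the same geometries the more reliable ωB97M-V/def2-TZVP gives electronic barriers of 30.0 kcal/mol for the acetamido member and 24.7 kcal/mol for the 4-bromophenyl member.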